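`CC(=O)OCC[C:8][O:5]C.C[SiH3:9]`

What is bonded to the reacting atoms of this step on each side, and which bonds are new and which are gone?

C8 carries O5, the oxygen of a methoxy group, and the methylene end of a two-carbon chain that runs on to an acetate ester; Si9 carries a methyl group and three hydrogens, one of them H9. The step as drawn is `CC(=O)OCC[C:8][O:5]C.C[SiH3:9]>>CC(=O)OCC[C@@H:8]([O:5]C)[SiH2:9]C`. As drawn, from left to right, this step is an insertion of a singlet carbene into the Si-H bond of a hydrosilane.

The left side holds two molecules. One is the carbene, in which C8 has only O5 and the chain carbon as bonded neighbours. The other is methylsilane, with Si9 as its silicon. The right side holds one molecule, a silane with a methoxy-bearing carbon attached to silicon. C8-Si9 is a new bond, joining the two molecules. Si9-H9 breaks, and H9 passes from Si9 to C8, where C8-H9 forms. On the product side C8 has four different neighbours, namely O5, the chain carbon, Si9 and the former H9, and it is drawn as a stereocentre with one configuration. Si9 there bears C8, the methyl group and two hydrogens.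

The two levels differ in how the energy is computed, not in the structures: the geometries are those of B3LYP-D3(BJ)/def2-SVP; by reaction energy is meant the difference between the separate, relaxed molecules of the two sides; all energies are electronic energies in the gas phase.

At B3LYP-D3(BJ)/def2-SVP this step's reaction energy is -69.0 kcal/mol; at B3LYP-D3(BJ)/def2-TZVP it is -65.1 kcal/mol: a shift of +3.9 kcal/mol.

Over 41 counted steps of this class, the shift has its median at +4.1 kcal/mol; +3.0 kcal/mol to +4.9 kcal/mol holds eight of ten; this step is among those counted and lies inside that span.

As to a further step of the class, the estimate of the reaction energy at B3LYP-D3(BJ)/def2-TZVP is the value at B3LYP-D3(BJ)/def2-SVP plus 4.1 kcal/mol, give or take 1.1 kcal/mol, as far as that span reaches from the median; that margin is on the change of level alone.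

Worked on this step, -69.0 kcal/mol plus 4.1 kcal/mol makes -64.9 kcal/mol, against -65.1 kcal/mol at B3LYP-D3(BJ)/def2-TZVP, 0.2 kcal/mol away, inside the margin; without the median shift the two values lie 3.9 kcal/mol apart.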